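Read the drawing: `[CH:10](/[C@@H]([C@@H](CC)C)C)=[N:5]\c1ccc(cc1)F.[N:8]1([C:7]2CCCC[CH:1]=2)[C@@H](CCC1)[C:3](=O)[OH:9]>>[N+:8]1(=[C:7]2/CCCC[C@H:1]2[C@H:10]([C@H](C)[C@H](C)CC)[NH:5]c2ccc(F)cc2)/[C@H]([C:3](=O)[O-:9])CCC1`. On the left, C10 carries a hydrogen and a branched alkyl chain, and its double bond goes to N5, which bears the fluorophenyl ring. What about the other molecule? C1 is a ring carbon of the cyclohexene, double-bonded to C7. C7 bears N8, the nitrogen of the proline ring, and the ring carbon next to N8 carries the carboxyl group, with H9 on O9.

What has to change? C10-C1 forms, N5-H9 forms and H9-O9 breaks. C7-C1 becomes a single bond, N8-C7 becomes double, and C10-N5 becomes single. In the product N8 bears a positive charge and O9 a negative one.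

The step is an addition of a proline enamine to an imine.

How high is the barrier of this step? And how many numbers can rightly carry that name? Take one saddle point and ask two things: which kind of energy, and counted from where?

To begin, the zero is the separated molecules, in gas-phase electronic energy, save where noted. The source of energies and structures is OrbMol v2 (a neural network potential). This step has a 5.4 kcal/mol barrier above the separated molecules, in electronic energy. The path started from a single starting conformer.

Now turn to the kind of energy. The treatment of low modes after Grimme gives each vibration an entropy between that of a harmonic oscillator and that of a free rotor, the closer to the rotor the softer the vibration, while zero-point energy and enthalpy stay harmonic. The same saddle point carries a 23.2 kcal/mol barrier above the separated molecules, in free energy (Grimme's treatment of low modes, 298 K, 1 atm). On the scale of free energy, the barrier counted from the separated molecules is 17.8 kcal/mol higher than in electronic energy.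

From where is the barrier counted? Two partners offer two choices: the isolated molecules, or the pair that they form on meeting. For that pair, this step has a 17.9 kcal/mol barrier above the two partners' complex, in electronic energy. The electronic barrier is 12.5 kcal/mol higher from the complex of the two partners than from the separated molecules. The free-energy counterpart is a 20.4 kcal/mol barrier above the complex of both partners, in free energy.

Where does the step lead? The step has a reaction energy that comes to 0.8 kcal/mol between the minima at either end (from the complex, not from the isolated molecules), in electronic energy. The potential was fitted to ωB97M-V in def2-TZVPD. To match DFT on similar steps, the energy of the saddle point was lowered by three tenths of a kcal/mol.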